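For the step `C/[N:5]=[CH:6]/[CH:3]=[CH:8]\[O:4][C:2](=O)c1ccc(Cl)cc1>>C[N:5](/[CH:6]=[CH:3]\[CH:8]=[O:4])[C:2](=O)c1ccc(Cl)cc1`, which bonds change between which atoms, how high is its barrier, and what margin belongs on a further reaction of its class?

In the reactant, N5 carries a methyl group and stands at one end of an open chain of five atoms: N5, C6, C3, C8 and O4. C6, C3 and C8 each bear one hydrogen and no other group. O4, at the far end of the chain, carries the acyl group. In that group, C2 holds a doubly bonded oxygen and a chlorophenyl ring. The molecule's only ring is this six-membered carbon ring, with its chlorine opposite the point of attachment. Within the chain, N5 is doubly bonded to C6 and C3 is doubly bonded to C8, while the links between C6 and C3 and between C8 and O4 are drawn as single bonds. Neither side of the reaction carries a formal charge, and one molecule stands on each side, so reactant and product are isomers.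

As drawn, from left to right, this step is a 1,5-shift of an acyl group from oxygen to nitrogen.

C2 is the atom that changes partner: N5-C2 forms and O4-C2 breaks. The carbonyl oxygen and the chlorophenyl ring are drawn the same on both sides. All four bonds of the chain change their drawn order, and none of them breaks. N5-C6 drops to a single bond, C6-C3 rises to a double bond, C3-C8 drops to a single bond, and C8-O4 rises to a double bond.

In the product, N5 bears three carbons, namely the methyl carbon, C6 and C2, and belongs to an amide. O4 has C8 as its sole neighbour, in an aldehyde group at the end of the chain.

Counted from the reactant at its lowest located minimum; in this class one molecule passes through the saddle point; all at B3LYP-D3(BJ)/def2-SVP, geometries and harmonic frequencies too, as an ideal gas at 298.15 K and 1 atm.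

A Gibbs free energy of activation adds to the electronic barrier the changes in zero-point energy, thermal enthalpy and, times minus the temperature, entropy.

A correction of +1.7 kcal/mol leads from 12.8 kcal/mol in electronic energy to 14.5 kcal/mol in free energy.

By itself the entropy term is +2.7 kcal/mol: on one molecule's way to the saddle point, translation and nearly all rotation stay as they were.

Four in five of 96 counted reactions of the class show a correction from +1.2 kcal/mol to +2.5 kcal/mol, median +2.0 kcal/mol; here it lies inside that range.

Adding 2.0 kcal/mol to the electronic barrier of each of these reactions gave the one in free energy to within 0.8 kcal/mol in at least four cases in five: the margin to keep.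

Here: 12.8 kcal/mol plus 2.0 kcal/mol makes 14.8 kcal/mol, against 14.5 kcal/mol computed: 0.3 kcal/mol apart, inside the margin.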